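The forecaster's first thought starts from the structures as drawn: `C1CC1[C:9]([O:1][CH2:8][C:4]#[CH:3])=[CH2:5]>>C1CC1[C:9](=[O:1])[CH2:5][CH:3]=[C:4]=[CH2:8]`. As drawn, from left to right, this step is a propargyl Claisen-type [3,3]-sigmatropic rearrangement to an allene. On the left, O1 joins C9 to the methylene carbon C8. C9 also bears the cyclopropyl ring and a double bond to the terminal methylene carbon C5. C8 is attached to C4, and C4 is triply bonded to the terminal carbon C3. On the right, C9 is a ketone carbon with a double bond to O1, C5 is a methylene carbon between C9 and C3, and C3, C4 and C8 make up the allene. The drawing therefore demands a new bond C5-C3 and the loss of O1-C8. It also shows C9-O1 rising to a double bond, C5-C9 dropping to a single bond, C8-C4 gaining double-bond character and the triple bond C4-C3 dropping to a double bond. The cyclopropyl ring keeps all its bonds.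

The forecaster pictured one shift through a cyclic arrangement of O1, C8, C4, C3, C5 and C9. The forecaster reasoned that no separate charged or radical intermediate would appear. It judged that the barrier would be set by two costs, partly breaking the carbon-oxygen bond and bending the linear alkyne before the new bond had gained much strength. The cyclopropyl group on C9 was thought to trim the barrier slightly by supporting the positive character expected on that carbon. The forecaster still expected the penalty for distorting the alkyne to keep the step among the thermal rearrangements of this family, with the entropy lost in ordering the chain counted in. For the geometry, the forecaster pictured a loose transition state. The carbon-oxygen bond would be stretched well past a normal single bond, and the forming carbon-carbon distance would be longer still. The forecaster reasoned that both bond changes would stand near their midpoints, so the transition state would sit near the middle of the path.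

Barriers are counted from the minimum at the reactant end of the path; unless something else is named they are given in free energy (harmonic, 1 atm), in the gas phase, at B3LYP-D3(BJ)/def2-SVP. For the climb out of `C#CCOC(=C)C1CC1`, the calculation gives a barrier of 25.1 kcal/mol in free energy (harmonic, 1 atm) above the minimum at the reactant end of the path at B3LYP-D3(BJ)/def2-SVP in the gas phase. The blind forecast of 30.0 kcal/mol for the barrier in free energy (harmonic, 1 atm) above the minimum at the reactant end of the path at B3LYP-D3(BJ)/def2-SVP in the gas phase lies 4.9 kcal/mol over the calculated value. The passage to `C=C=CCC(=O)C1CC1` comes with a reaction energy in free energy (harmonic, 1 atm) between the minima at the two ends of the path at B3LYP-D3(BJ)/def2-SVP in the gas phase that comes to -28.8 kcal/mol.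

The saddle point between these two minima has a single imaginary frequency of 478i cm-1. The path runs in one stage. The new carbon-carbon bond comes next. The path ends with C5-C3 measuring 1.52 Å at the product end of the path, and the saddle point shows C5-C3 measuring 2.07 Å at the transition state. The forecast of 2.25 Å for C5-C3 is 0.18 Å longer than the calculated value. The carbon-oxygen bond is the other half of the exchange. The path begins with O1-C8 measuring 1.41 Å at the reactant end of the path, and the optimised saddle point has O1-C8 measuring 1.64 Å at the transition state. The forecast of 1.95 Å for O1-C8 is 0.31 Å longer than the calculated value.

How far the electrons have moved is a question for the bond orders. By bond order is meant the Wiberg bond order in the IAO basis, by charge the IAO charge. The two bonds that are made and broken carry a bond order of 0.41 for C5-C3 at the transition state and a bond order of 0.66 for O1-C8. In the rest of the ring, the computed structure has a bond order of 1.25 for C9-O1 and a bond order of 1.26 for C8-C4. The two remaining ring bonds stand at a bond order of 1.45 for C5-C9 and a bond order of 2.40 for C4-C3. C5-C3 has covered 41% of the way to its product bond order, and O1-C8 has covered 30% of the way to its product bond order. On average the two forming and breaking bonds stand at 35% of their change in bond order, with a synchronicity of 0.85 at the transition state. The motion across the saddle point divides as well: of the stretching of the two forming and breaking bonds in the imaginary mode, C5-C3 makes up 69%, and of the stretching of the two forming and breaking bonds in the imaginary mode, O1-C8 makes up 31%. As to the place of the saddle point along the path, the blind forecast that the transition state would be central does not hold: the saddle point is early.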